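Exam question: describe the course of the step `C[Si](C)(C)[N:6]=[N+:2]=[N-:3].N#CC[CH:1]=[CH2:9]>>C[Si](C)(C)[N:6]1[N:2]=[N:3][CH2:9][C@@H:1]1CC#N` from its reactant end to its product end, and say where its transition state lies and how high it stands.

Answer: start with the two partners as drawn. The azide `C[Si](C)(C)[N:6]=[N+:2]=[N-:3]` has three nitrogens in a row. N6 carries the trimethylsilyl group, N2 in the middle bears the formal positive charge, and N3 at the open end bears the formal negative charge. The alkene `[CH2:9]=[CH:1]CC#N` has its double bond between C1 and C9. C1 carries a cyanomethyl group, while C9 is a bare methylene end. The product `C[Si](C)(C)[N:6]1[N:2]=[N:3][CH2:9][C@@H:1]1CC#N` holds a ring of five atoms. Going round it, the ring runs N6, N2, N3, C9 and C1. The silyl-bearing nitrogen is therefore joined to the carbon with the side chain, and the open-end nitrogen is joined to the methylene end. Two new bonds form, N6-C1 and N3-C9. As drawn, N6-N2 drops to a single bond and C1-C9 drops to a single bond. The trimethylsilyl group and the cyano group stay as they are in the drawing.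

The step drawn here, read from left to right, is a 1,3-dipolar cycloaddition of an azide to an alkene.

Throughout, the level is B3LYP-D3(BJ)/def2-SVP in the gas phase, the energies are given in electronic energy and a barrier is counted from the complex of the two partners, unless something else is named. Bond orders are Wiberg bond orders in the IAO basis and charges are IAO charges. The path has a single stage.

The atoms to look at are the pairs N6 with C1 and N3 with C9. In the calculation, once 1% of the stretch of the path in which the bonds change lies behind, the electronic energy at B3LYP-D3(BJ)/def2-SVP in the gas phase has come to 8.7 kcal/mol above the complex of the two partners; N6-C1 measures 2.52 Å (bond order 0.06), N3-C9 measures 2.60 Å (0.05).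

Where does the transition state lie in the stretch that forms N6-C1 and N3-C9? 49% of the stretch of the path in which the bonds change lies before the transition state.

How far have N6-C1 and N3-C9 changed at the transition state? The two forming bonds have made 41% of their change in bond order at the transition state, on average: by that measure (under 40% early, over 60% late) it is central; where it lies on the way, in per cent of the stretch, is another measure.

How high does the transition state joining N6 to C1 and N3 to C9 stand? The calculation gives a barrier of 22.1 kcal/mol in electronic energy above the complex of the two partners at B3LYP-D3(BJ)/def2-SVP in the gas phase. Beside it stands a barrier of 25.9 kcal/mol in electronic energy above the complex of the two partners at ωB97M-V/def2-TZVP//B3LYP-D3(BJ)/def2-SVP in the gas phase.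

On the far side of the transition state, the atoms to look at are once more N6 with C1 and N3 with C9. Along the computed path, once 98% of the stretch of the path in which the bonds change lies behind, the electronic energy at B3LYP-D3(BJ)/def2-SVP in the gas phase has come to 6.2 kcal/mol below the complex of the two partners; N6-C1 measures 1.61 Å (bond order 0.90), N3-C9 measures 1.56 Å (0.95).

The path goes on beyond the point at 98% of that stretch: the energy there is still 9.2 kcal/mol above the minimum at the product end of the path. The calculation puts the whole step at a -15.4 kcal/mol reaction energy in electronic energy between the minima at the two ends of the path at B3LYP-D3(BJ)/def2-SVP in the gas phase.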